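Let us begin at the reactant end of the path, where no bond has started to change and every atom still sits in the molecule you see on the left. The whole step, with labels on the reacting atoms, runs like this: `N#Cc1cccc(-c2cccc([C:5]3=[CH:8][C:4](=[O:10])[C:7](=[O:1])[O:6]3)c2)c1>>N#Cc1cccc(-c2cccc([C:5]([CH:8]=[C:4]=[O:10])=[O:6])c2)c1.[C-:7]#[O+:1]`. The step drawn here, read from left to right, is a loss of carbon monoxide from a furan-2,3-dione to an alpha-oxoketene.

What is in the reactant? The ring is a five-membered one, made of C5, C8, C4, C7 and O6. C5 and C8 are joined by a double bond. C4 and C7 are neighbours, and each carries an oxygen outside the ring by a double bond: O10 on C4, O1 on C7. O6 is the ring oxygen, bonded to C5 and to C7.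

What sits on these atoms? C8 carries one hydrogen. C4 and C7 carry nothing beyond their oxygens. C5 bears the aryl group: a phenyl ring that has, meta to C5, a second phenyl ring, and that second ring has a cyano group meta to the link between the two rings. The aryl group and its cyano group are drawn the same on both sides of the arrow.

Which bonds must change? Two bonds break, both at C7: O6-C7 breaks, and C7-C4 breaks. No bond forms between atoms that were apart. C7 departs with O1, and these two atoms make carbon monoxide, `[C-:7]#[O+:1]`; C7-O1 rises to a triple bond.

And what remains? An open chain, `N#Cc1cccc(-c2cccc([C:5](=[O:6])[CH:8]=[C:4]=[O:10])c2)c1`. Trace it along the atoms. O6-C5 rises to a double bond, which gives a ketone at C5 that still bears the aryl group. C8-C5 drops to a single bond. C4-C8 rises to a double bond, and C4 keeps O10, so C8, C4 and O10 make the ketene end of the chain. C8 keeps its hydrogen and stands between the ketone carbon C5 and the ketene carbon C4.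

Energies are electronic, at B3LYP-D3(BJ)/def2-SVP in the gas phase, counted from the minimum at the reactant end of the path; how far a bond has come means the share made of its change in Wiberg bond order between the path's two ends. This step's barrier is 28.0 kcal/mol and its reaction energy +18.7 kcal/mol. The saddle point has O6-C7 at 2.07 Å (bond order 0.25) and C7-C4 at 2.07 Å (bond order 0.36). There the two breaking bonds have come 67% of their way on the mean; in its class, 158 steps computed alike, the median is 69% and eight of ten lie between 65% and 74%: this step lies inside that span. Of these steps the half with a reaction energy of +18.8 kcal/mol or under has its saddle points at a median of 67%, the other half at 72%: in this class the bonds have come less far at the saddle points of the less uphill steps; this step is of the less uphill half. Beside two other classes computed alike, from the most downhill on, each with its median reaction energy and the median of how far the bonds have come at its saddle points: a Diels-Alder reaction with an alkyne as the dienophile, 78 steps: -54.9 kcal/mol, 29%; a 4 pi electrocyclic ring closure of a pentadienyl cation, 43 steps: -19.5 kcal/mol, 29%; this step's class, 158 steps: +18.8 kcal/mol, 69%. Over the steps of this step's class the bond in O6-C7's place is the further along at the saddle point in 78 of every 100, the one in C7-C4's place in 0; in 22 the two are level or no call can be made; in this step O6-C7 is the further along. On a next step of this step's class allow for 5 points to either side of the class's median: eight of ten or more of its steps lie within that; less far the less uphill that next step is.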